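Which groups sit on or next to the reacting atoms? The reaction as drawn is `C[N@+:5](c1ccc(C#N)cc1)([CH2:4][C:1]#[CH:8])[O-:2]>>C[N:5](c1ccc(C#N)cc1)[O:2][CH:8]=[C:1]=[CH2:4]`.

The step drawn here, read from left to right, is a [2,3] shift of propargylamine N-oxides to O-allenyl hydroxylamines.

What is the molecule on the left? Its centre is N5, which bears a formal plus charge and is drawn as a stereocentre. N5 carries four different groups: a methyl group, a para-cyanophenyl ring, the oxygen O2 with a formal minus charge, and a propargyl group joined through its methylene carbon C4. In that propargyl group, C4 is bonded to the alkyne carbon C1, and C1 is triple-bonded to the terminal carbon C8, which bears one hydrogen.

What is the molecule on the right? It is a neutral species with no formal charge on N5 or O2, and N5 is drawn with no stereo mark. O2 now bears an allenyl group through C8. The three carbons C8, C1 and C4 form a chain joined by two double bonds, and C4 is its methylene end.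

Which bonds differ between the two sides? One bond forms and one breaks. C8-O2 is the new bond, joining the oxygen to the terminal carbon. C4-N5 breaks, and the propargyl group leaves the nitrogen through it. C1-C4, single on the left, rises to a double bond. C8-C1, triple on the left, is drawn double on the right.

Both reaction energies are taken between the reactant and the product, each at its lowest located minimum, the reactant side's energy being taken off the product side's; the class is one in which one molecule becomes another; geometries, harmonic frequencies and energies are all computed at B3LYP-D3(BJ)/def2-SVP in the gas phase; each species counts as an ideal gas at 1 atm, 298.15 K; what is called the entropy term is minus the temperature times the change of entropy: plus where entropy is lost, minus where it is gained.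

This step's reaction energy: -28.1 kcal/mol in electronic energy, -29.6 kcal/mol in free energy; the correction is -1.5 kcal/mol.

By itself the entropy term is -1.5 kcal/mol: no molecule is gained or lost, so almost none of the free motion becomes vibration, or vibration free motion.

Whatever the class, over 17,607 computed steps in which one molecule becomes another, the largest with 26 non-hydrogen atoms, the median of the corrections is +0.1 kcal/mol and four in five fall between -1.6 kcal/mol and +3.1 kcal/mol; so the rule by the count of molecules reads, for a step of no known class: its electronic reaction energy unchanged, with 3.0 kcal/mol as the margin.

In this class by itself 36 steps are counted: a median correction of -1.8 kcal/mol, with four in five from -2.7 kcal/mol to -1.6 kcal/mol; this step's own correction lies over that range.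

On a further step of the class the estimate of the reaction energy in free energy is its electronic reaction energy less 1.8 kcal/mol, with a margin of 0.9 kcal/mol, and at least four in five of the counted corrections lie that near the median; both margins are on the correction between the two kinds of energy, neither on the level's own error.

This step by the count of molecules: -28.1 kcal/mol unchanged, against -29.6 kcal/mol from the calculation, a gap of 1.5 kcal/mol, inside the count's margin of 3.0 kcal/mol.

The class's rule yields -28.1 kcal/mol less 1.8 kcal/mol, that is -29.9 kcal/mol, and leaves 0.3 kcal/mol to the computed -29.6 kcal/mol: inside the class's margin of 0.9 kcal/mol; on this step the class's rule is the closer of the two; since the class's margin is the longer side of the class's range, a step beyond the end nearer the median can still lie inside that margin. B3LYP-D3(BJ)/def2-SVP puts this step's electronic reaction energy too low: on the same geometries ωB97M-V/def2-TZVP gives -20.4 kcal/mol.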